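Which bonds have to be made and broken in `[CH2:3]=[NH+:4][CH2-:2].COC[C:6](C)=[CH2:8]>>COC[C@:6]1(C)[CH2:2][NH:4][CH2:3][CH2:8]1`? The step drawn here, read from left to right, is a 1,3-dipolar cycloaddition of an azomethine ylide to an alkene. Two new bonds form, C3-C8 and C2-C6, and no atom leaves either partner. What is gone? Two double bonds: C3-N4 drops to a single bond, and C8-C6 drops to a single bond. Now look at the molecules. On the left stands the ylide, a chain of three atoms: C3 is a methylene end double-bonded to N4, N4 carries one hydrogen and the positive charge, and C2 is a methylene end with the negative charge. Beside it stands the alkene. C8 is its methylene end, and C6 carries a methyl group and a methoxymethyl group. What do you find on the right? One neutral molecule, a saturated ring of five atoms with one nitrogen in it. There, N4 has no charge, and C6 is a stereocentre, drawn with one definite configuration.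

The energies are electronic, in the gas phase; one set of geometries, optimised at B3LYP-D3(BJ)/def2-SVP, serves both levels; each reaction energy is taken between the separate, relaxed molecules of the two sides. From B3LYP-D3(BJ)/def2-SVP to ωB97M-V/def2-TZVP this step's reaction energy goes from -66.9 kcal/mol to -73.4 kcal/mol: a shift of -6.5 kcal/mol. Within the class, over 449 counted steps, the shift has a median of -6.9 kcal/mol, eight of ten from -8.5 kcal/mol to -5.0 kcal/mol; this step is among those counted and lies inside that span. As to a further step of the class, the reaction energy at ωB97M-V/def2-TZVP is estimated as the one at B3LYP-D3(BJ)/def2-SVP less 6.9 kcal/mol, with a margin of 1.9 kcal/mol (how far the span above reaches from its median); the margin is on the shift between the two levels alone, not on how accurate either level is. This step by the rule: -66.9 kcal/mol less 6.9 kcal/mol comes to -73.8 kcal/mol; the calculation at ωB97M-V/def2-TZVP has -73.4 kcal/mol, 0.4 kcal/mol away, inside the margin.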